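`C[C:1](O)=[O:3].C[CH2:5][N:4]=O`

Notes to self, one saddle point at several levels. The ring where everything happens has four atoms at the saddle point: C1, O3, C5 and N4. The whole step is `C[C:1](O)=[O:3].C[CH2:5][N:4]=O>>C[C:1](O)([O:3][CH2:5]C)[N:4]=O`. The acid `C[C:1](=[O:3])O` brings the carbonyl pair C1 and O3; the nitroso compound `C[CH2:5][N:4]=O` brings N4 and the methylene carbon C5 attached to it.

Reading the drawn structures forward: N4-C1 forms, so the nitroso nitrogen ends up on the old carbonyl carbon. C5-O3 forms, which puts the ethyl group on the old carbonyl oxygen. C5-N4 breaks, so the ethyl group leaves nitrogen in the same step. C1-O3 drops to a single bond. The product `C[CH2:5][O:3][C:1](C)(O)[N:4]=O` has a C1 that carries four single bonds: to the methyl group, the hydroxyl group, the ethoxy oxygen O3 and the nitroso nitrogen N4. In effect the carbon-nitrogen bond of the nitroso compound adds across the carbonyl group.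

The saddle point and the minima on both sides were optimised at B3LYP-D3(BJ)/def2-SVP; every other level is a single point on those geometries. Convention for the energies: what follows is electronic energy at B3LYP-D3(BJ)/def2-SVP in the gas phase wherever nothing else is named, with each barrier counted from the separated molecules.

Questions to keep in mind. How high is the barrier for this four-atom exchange? What does the dispersion term do to it? What does each of the two levels with the other basis set do to the number?

Shifts before absolute values. Starting with the dispersion term, at B3LYP-D3(BJ)/def2-SVP, in electronic energy, the D3(BJ) dispersion term lowers the barrier, counted from the separated molecules, by 5.3 kcal/mol. Next level in line: set against B3LYP-D3(BJ)/def2-SVP, M06-2X/def2-TZVP//B3LYP-D3(BJ)/def2-SVP raises the barrier, counted from the separated molecules, by 9.8 kcal/mol, both in electronic energy in the gas phase. For the remaining one, set against B3LYP-D3(BJ)/def2-SVP, ωB97M-V/def2-TZVP//B3LYP-D3(BJ)/def2-SVP raises the barrier, counted from the separated molecules, by 8.4 kcal/mol, both in electronic energy in the gas phase.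

Now the barriers themselves, worth copying as a set whenever this step gets quoted: the barrier in electronic energy above the separated molecules in the gas phase, always with the saddle point and the minima on both sides as optimised at B3LYP-D3(BJ)/def2-SVP, comes to 56.1 kcal/mol at B3LYP-D3(BJ)/def2-SVP, 61.4 kcal/mol at B3LYP/def2-SVP, 65.9 kcal/mol at M06-2X/def2-TZVP and 64.5 kcal/mol at ωB97M-V/def2-TZVP.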